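Three bonds have to be made or broken in `O=[C:2]([CH:9]=[N+:7]=[N-:3])[CH2:8]Cc1cccc(F)c1>>[N:3]#[N:7].O=[C:2]=[CH:9][CH2:8]Cc1cccc(F)c1`: C8-C9 forms, while C8-C2 and C9-N7 break. In the same step, C2-C9 rises to a double bond and N7-N3 rises to a triple bond. In the reactant, C2 is a carbonyl carbon with three neighbours: the oxygen, C9 and C8. C9 carries one hydrogen and the diazo group, whose inner nitrogen N7 bears the formal positive charge and whose terminal nitrogen N3 bears the formal negative charge. C8 is a methylene carbon, linked through a second methylene to a ring of six carbons, with fluorine meta to the chain. The chain on C8 travels with it: C8 leaves C2 and ends up on C9, so the carbon skeleton is rearranged. C9 gives up its nitrogen and takes on C8 in that place, so its count of neighbours stays at three: hydrogen, C8 and C2. C2 ends with two neighbours, the oxygen and C9, each joined by a double bond, the cumulated arrangement of the ketene `O=C=CCCc1cccc(F)c1`. The two nitrogens depart as neutral dinitrogen, `N#N`, and the formal charges of the diazo group are absent from both products as drawn.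

No structure was relaxed in a solvent: each number there rests on single points at the gas-phase geometries and is set against the gas phase; energies are electronic, at B3LYP-D3(BJ)/def2-SVP, the barrier counted from the minimum at the reactant end of the path; 0.5 kcal/mol or less counts as about the same. The calculation finds a barrier of 43.4 kcal/mol in the gas phase for the passage of C8 from C2 to C9 with the departure of N7 and N3. Acetonitrile lowers the barrier by 0.6 kcal/mol in the conductor-like model and raises it by 0.2 kcal/mol in SMD: the second counts as about the same as in the gas phase. The oxygen on C2 stays bonded to C2 on both sides of the arrow. Toluene lowers the barrier by 0.4 kcal/mol in the conductor-like model and raises it by 0.8 kcal/mol in SMD: the first counts as about the same as in the gas phase. The ring of six carbons and its fluorine appear unchanged on both sides of the arrow. Acetonitrile and toluene leave the barrier about where the other does, 0.2 kcal/mol apart, both in the conductor-like model. The charges are IAO charges. The labelled atoms are the carbonyl carbon C2, the methylene carbon C8, the diazo carbon C9 and the two diazo nitrogens N7 and N3, and at them C8-C9 forms, C8-C2 and C9-N7 break, C2-C9 rises to a double bond and N7-N3 rises to a triple bond. The labelled atoms bear 0.35 e less charge, whatever its sign, at the transition state than at the reactant end of the path. Of every 100 steps computed alike whose labelled atoms bear over 0.10 e less charge, signs aside, at the transition state, acetonitrile in the conductor-like model lowers the barrier in 31, leaves it about the same in 36 and raises it in 33: this step is one of the 31 with the lower barrier; in SMD acetonitrile leaves this step's barrier about the same. With the geometries unchanged, a better level, ωB97M-V/def2-TZVP, gives this step a gas-phase barrier of 32.9 kcal/mol.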